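Let us look at what sits on each reacting atom in `[CH2:2]=[O+:4][O-:7].CC(C)[C:5](C)=[CH2:3]>>CC(C)[C@:5]1(C)[O:7][O:4][CH2:2][CH2:3]1`. On the left, C2 is a methylene end doubly bonded to O4, and O4 is joined to the terminal oxygen O7. On the right, C3 is a bare methylene, and its neighbour C5 bears a methyl group and an isopropyl group. As drawn, from left to right, this step is a 1,3-dipolar cycloaddition of a carbonyl oxide to an alkene. Partner A is `[CH2:2]=[O+:4][O-:7]`, which bears C2, O4 and O7, and partner B is `[CH2:3]=[C:5](C)C(C)C`, which bears C3 and C5. Two bonds form, C2-C3 and O7-C5. C2-O4 drops to a single bond, and C3-C5 drops to a single bond. The product as drawn carries a five-membered ring with two adjacent oxygens.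

What might we make of this from the drawing alone? The forecaster reasoned that the alkene would donate into C2, the electrophilic end of partner A. The forecaster argued that C2-C3 should be further along than O7-C5 at the transition state, since it joins the two unhindered ends. It reasoned that the methyl and isopropyl groups on C5 should hold O7 further away, so O7-C5 should be the longer of the two distances. The forecaster judged the step to be easy since the dipole is high in energy.

Now we go to the transition state, a saddle point with a single imaginary frequency of 138i cm-1. Here we find lengths of 2.48 Å for C2-C3 and 2.67 Å for O7-C5 at the transition state. The forecast of 2.15 Å for C2-C3 came out 0.33 Å too short. For the carbon-oxygen contact, the forecast of 2.35 Å for O7-C5 came out 0.32 Å too short. To give these lengths a scale, the product has C2-C3 measuring 1.54 Å at the product end of the path and O7-C5 measuring 1.45 Å. Which of the two contacts carries the motion across the saddle? Of the stretching of the two forming bonds in the imaginary mode, C2-C3 makes up 61%.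

By bond order is meant the Wiberg bond order in the IAO basis, by charge the IAO charge, at B3LYP-D3(BJ)/def2-SVP. How far has each new bond come? C2-C3 stands at 15% of its change in bond order at the transition state, and O7-C5 stands at 10% of its change in bond order. On the progress of the two new bonds, the blind forecast that C2-C3 would be further along than O7-C5 at the transition state does not hold: C2-C3 and O7-C5 are about equally far along at the transition state. The old multiple bonds show a bond order of 1.47 for C2-O4 at the transition state and a bond order of 1.73 for C3-C5. Where does that put this structure between the two ends of the path? The saddle point is early.

We can turn to energies now, and first we fix our terms: barriers are counted from the complex of the two partners; unless something else is named they are given in electronic energy, in the gas phase, at ωB97M-V/def2-TZVP//B3LYP-D3(BJ)/def2-SVP. What does it cost to bend each partner into its shape at the saddle point? The electronic distortion energy of partner A at B3LYP-D3(BJ)/def2-SVP in the gas phase, 2.4 kcal/mol, and that of partner B, 2.5 kcal/mol, are about the same. Set against this, the calculation has an electronic interaction energy of -12.1 kcal/mol between the two distorted partners at the transition state at B3LYP-D3(BJ)/def2-SVP in the gas phase. How high is the climb itself? We arrive at a barrier in electronic energy above the complex of the two partners at ωB97M-V/def2-TZVP//B3LYP-D3(BJ)/def2-SVP in the gas phase that comes to 1.6 kcal/mol. The blind forecast of 10.0 kcal/mol for the barrier in electronic energy above the complex of the two partners at ωB97M-V/def2-TZVP//B3LYP-D3(BJ)/def2-SVP in the gas phase came out 8.4 kcal/mol too high. Where does the step end? It ends with a -67.8 kcal/mol reaction energy in electronic energy between the minima at the two ends of the path at ωB97M-V/def2-TZVP//B3LYP-D3(BJ)/def2-SVP in the gas phase.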